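Which bonds have to be made and which broken in `O=[C:3]=[CH:2]Cl.O=[C:6]=[CH:7]Br>>O=[C:3]1[C@@H:2](Cl)[C:6](=O)[C@H:7]1Br`?

As drawn, from left to right, this step is a [2+2] cycloaddition of two ketenes to a cyclobutane-1,3-dione.

Two bonds have to be made: C2-C6 and C3-C7. Each of them links one ketene to the other. No pair of atoms parts entirely. C2-C3 drops to a single bond, and C7-C6 drops to a single bond. The molecule on the left is chloroketene: C3 carries the doubly bonded oxygen, and C2 carries chlorine and one hydrogen. The molecule on the right is bromoketene: C6 carries the doubly bonded oxygen, and C7 carries bromine and one hydrogen. The product is one molecule built on a ring of four carbon atoms. That ring reads C3, C2, C6, C7, with the carbonyl carbons C3 and C6 opposite each other. C2 and C7 are stereocentres in the product, each with its configuration as drawn.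

The two levels differ in how the energy is computed, not in the structures: the geometries are those of B3LYP-D3(BJ)/def2-SVP; all energies are electronic energies in the gas phase; by reaction energy is meant the difference between the separate, relaxed molecules of the two sides. At B3LYP-D3(BJ)/def2-SVP this step's reaction energy is -32.5 kcal/mol; at B3LYP-D3(BJ)/def2-TZVP it is -26.5 kcal/mol; that is a shift of +6.0 kcal/mol. In this class, with 52 steps counted, the shift has a median of +6.9 kcal/mol, eight of ten from +6.0 kcal/mol to +8.0 kcal/mol; not among those counted, this step lies at the lower end of that span. For a further step of this class, the class's rule gives that step's reaction energy at B3LYP-D3(BJ)/def2-TZVP as the one at B3LYP-D3(BJ)/def2-SVP plus 6.9 kcal/mol, allowing 1.1 kcal/mol, as far as that span reaches from the median; it is the shift's spread that the margin measures: how near either level comes to the true value is another matter. Worked on this step, -32.5 kcal/mol plus 6.9 kcal/mol makes -25.6 kcal/mol; the calculation at B3LYP-D3(BJ)/def2-TZVP has -26.5 kcal/mol, a gap of 0.9 kcal/mol, inside the margin. B3LYP-D3(BJ)/def2-TZVP puts this step's reaction energy too high: on the same geometries ωB97M-V/def2-TZVP gives -32.1 kcal/mol.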